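`[H]/N=[C:1](C)\[CH:4]=[CH:9]/[O:7]C`

Look with me at the ring in which the bonds change: at the saddle point the reacting atoms C1, C4, C9 and O7 form a ring of four atoms. Where do these atoms sit in the starting molecule? You can read it off `[H]/N=[C:1](C)\[CH:4]=[CH:9]/[O:7]C`. C1 is the imine carbon and carries a methyl group. C4 and C9 are the two carbons of the double bond next to it, and O7 is the methoxy oxygen on C9. So C1, C4, C9 and O7 stand in a chain, with C1 and O7 as its ends.

What has to happen? C1-O7 forms. C1-C4 breaks, and C9-O7 breaks as well. The two carbons that are cut loose on both sides leave as `[CH:9]#[CH:4]`, and the methoxy group now stands on the imine carbon in `[H]/N=[C:1](/C)[O:7]C`. One bond forms and two break, all in the same step.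

The saddle point and the minima on both sides of it were optimised at B3LYP-D3(BJ)/def2-SVP. Every other level you will meet here is a single point on those geometries. Two questions are open. How high is the barrier of this step at each level? And by how much does the number differ from that of the geometry's own level?

Before any energy you need the convention: barriers are counted from the minimum at the reactant end of the path; unless something else is named they are given in electronic energy, in the gas phase, at B3LYP-D3(BJ)/def2-SVP.

Now the barriers. For this four-atom exchange, the barrier in electronic energy above the minimum at the reactant end of the path in the gas phase, always with the saddle point and the minima on both sides as optimised at B3LYP-D3(BJ)/def2-SVP, comes to 96.5 kcal/mol at B3LYP-D3(BJ)/def2-SVP, 98.4 kcal/mol at B3LYP/def2-SVP, 95.2 kcal/mol at M06-2X/def2-TZVP and 94.0 kcal/mol at ωB97M-V/def2-TZVP.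

What about the two ends of the path? At the geometry's own level the calculation gives a 37.5 kcal/mol reaction energy in electronic energy between the minima at the two ends of the path at B3LYP-D3(BJ)/def2-SVP in the gas phase. Next comes a 37.3 kcal/mol reaction energy in electronic energy between the minima at the two ends of the path at B3LYP/def2-SVP//B3LYP-D3(BJ)/def2-SVP in the gas phase. The third level yields a 31.4 kcal/mol reaction energy in electronic energy between the minima at the two ends of the path at M06-2X/def2-TZVP//B3LYP-D3(BJ)/def2-SVP in the gas phase. The fourth has a 32.3 kcal/mol reaction energy in electronic energy between the minima at the two ends of the path at ωB97M-V/def2-TZVP//B3LYP-D3(BJ)/def2-SVP in the gas phase.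

Now set each barrier against that of the level at which the geometries were found, in the same order of levels. In electronic energy in the gas phase, the change from B3LYP-D3(BJ)/def2-SVP to B3LYP/def2-SVP//B3LYP-D3(BJ)/def2-SVP raises the barrier, counted from the minimum at the reactant end of the path, by 1.8 kcal/mol. And the third level? In electronic energy in the gas phase, the change from B3LYP-D3(BJ)/def2-SVP to M06-2X/def2-TZVP//B3LYP-D3(BJ)/def2-SVP lowers the barrier, counted from the minimum at the reactant end of the path, by 1.3 kcal/mol. For the fourth level, in electronic energy in the gas phase, the change from B3LYP-D3(BJ)/def2-SVP to ωB97M-V/def2-TZVP//B3LYP-D3(BJ)/def2-SVP lowers the barrier, counted from the minimum at the reactant end of the path, by 2.6 kcal/mol.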